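Seeing `C[C:2]1=[N+:5]([O-:7])CCC1.C/[CH:8]=[CH:6]/C(F)(F)F>>C[C@@:2]12CCC[N:5]1[O:7][C@H:8](C)[C@H:6]2C(F)(F)F`, the forecaster reasoned that the trifluoromethyl group on C6 should make the alkene a better acceptor for the nitrone carbon C2, probably mistaking the polarity, since the nitrone's nucleophilic end is O7 and that group should make C8 the alkene's more electrophilic carbon. As drawn, from left to right, this step is a 1,3-dipolar cycloaddition of a nitrone to an alkene. Partner A is `C[C:2]1=[N+:5]([O-:7])CCC1`, which bears C2, N5 and O7, and partner B is `C/[CH:8]=[CH:6]/C(F)(F)F`, which bears C6 and C8.

What can be read off the drawing alone? The nitrone is a five-membered ring. C2 carries a methyl group and N5 carries O7, while C6 bears the trifluoromethyl group and C8 a methyl group. Two bonds form, C2-C6 and O7-C8, while C2-N5 drops to a single bond and C6-C8 drops to a single bond. The drawn product holds two five-membered rings that share a bond.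

What might stand against the easy picture? The forecaster reasoned that C2 would turn into a quaternary carbon, and that the trifluoromethyl group should add a cost at C6. The forecaster concluded that the two effects should oppose each other, and that the barrier should end somewhat above that of an unhindered nitrone addition. How long should the two new contacts be at the saddle point? From the same probably mistaken polarity, the forecaster reasoned that the polarised alkene should draw C2-C6 in, and that the cost at C2 and C6 should resist this. The forecaster expected the two distances to stay close to each other, with O7-C8 slightly the longer. And the look of the transition state? The forecaster pictured both forming bonds still open and both pi systems partly disrupted. The transition state should then be central, neither very early nor product-like.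

Energies need a frame: unless the sentence names something else, read every energy as electronic energy at M06-2X/def2-TZVP on geometries from B3LYP-D3(BJ)/def2-SVP in the gas phase and every barrier as measured from the separated molecules. Is there one climb or several? The path has a single stage. How high is that climb? The calculation gives a 15.2 kcal/mol barrier at M06-2X/def2-TZVP//B3LYP-D3(BJ)/def2-SVP in the gas phase, in electronic energy, above the separated molecules. The blind forecast of 17.0 kcal/mol for the barrier in electronic energy above the separated molecules at M06-2X/def2-TZVP//B3LYP-D3(BJ)/def2-SVP in the gas phase was 1.8 kcal/mol too high, which counts as a hit. Where does the path end? It arrives at a -27.3 kcal/mol reaction energy at M06-2X/def2-TZVP//B3LYP-D3(BJ)/def2-SVP in the gas phase, in electronic energy, between the separate, relaxed molecules of the two sides.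

What about the distances at the saddle point? In the optimised structure one finds C2-C6 measuring 2.25 Å at the transition state. The forecast of 2.25 Å for C2-C6 was exactly right, which counts as a hit. And the carbon-oxygen contact? The computed saddle point has O7-C8 measuring 1.97 Å. The forecast of 2.22 Å for O7-C8 was 0.25 Å too long. The guess that O7-C8 would be slightly the longer contact did not hold: it is the shorter. What can such lengths be held against? The finished ring has C2-C6 measuring 1.56 Å at the product end of the path and O7-C8 measuring 1.44 Å.

How much bonding do the lengths at the saddle point carry? Charges and bond orders need a definition first: the bond orders are of Wiberg's kind, in the IAO basis and the charges are IAO charges, at B3LYP-D3(BJ)/def2-SVP. Which frontier pairing lies closer? The gap from the HOMO of partner A to the LUMO of partner B at B3LYP-D3(BJ)/def2-SVP, 5.0 eV, is smaller than the gap from the HOMO of partner B to the LUMO of partner A at B3LYP-D3(BJ)/def2-SVP, 7.6 eV. Does charge cross between the partners by the saddle point? Partner A has given up 0.10 e of charge at the transition state, and partner B has taken up 0.10 e of charge at the transition state. The forming bonds carry a C2-C6 bond order of 0.36 at the transition state and an O7-C8 bond order of 0.43. The two drawn double bonds stand at a C2-N5 bond order of 1.32 and a C6-C8 bond order of 1.40. How much has each new bond done of its whole change? C2-C6 has made 38% of its change in bond order, and O7-C8 has made 46% of its change in bond order. On average the two forming bonds stand at 42% of their change in bond order, with a synchronicity of 0.91 at the transition state. Where, then, does the saddle point stand along the path? The blind forecast that the transition state would be central holds: the saddle point is central.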